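On the board we have the anion `[CH2:8]=[C:7]([CH2:4][O:1][CH-:6][c:5]1ccccc1)C1CC1`. C6 carries the negative charge, and it bears the phenyl ring through C5 and the ether oxygen O1. O1 is bonded to the methylene carbon C4, which is joined to C7. C7 carries a cyclopropyl group and a double bond to the methylene end C8. The product we draw beside it is `[CH2:4]=[C:7]([CH2:8][C@@H:6]([O-:1])[c:5]1ccccc1)C1CC1`. Between the two drawings, C8-C6 forms and C4-O1 breaks; C7-C4 rises to a double bond and C8-C7 drops to a single bond. The negative charge now stands on O1.

The step drawn here, read from left to right, is a [2,3]-Wittig rearrangement.

What should we make of that before any calculation? The forecaster reasoned that the phenyl ring would keep the starting anion low in energy, which would raise the barrier somewhat. It thought the cyclopropyl group on C7 would lower the barrier a little. The forecaster argued that a weak carbon-oxygen bond would be traded for a strong carbon-carbon bond (probably a mistaken premise since, charge aside, the two kinds of bond are of similar strength), so the step should be clearly downhill. It mistakenly thought the move of the charge from a delocalized benzylic carbon onto oxygen would claw back part of that supposed gain, when in fact that move stabilizes the anion and is the usual driving force of this rearrangement. The forecaster guessed one figure for the barrier and one for the reaction energy.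

Now we need a convention for the board: the level is ωB97M-V/def2-TZVP//B3LYP-D3(BJ)/def2-SVP in the gas phase and the energies are given in electronic energy, unless something else is named; a barrier is counted from the reactant at its lowest located minimum. How high is the climb? The calculation gives this step a barrier of 9.6 kcal/mol in electronic energy above the reactant at its lowest located minimum at ωB97M-V/def2-TZVP//B3LYP-D3(BJ)/def2-SVP in the gas phase. The blind forecast of 14.0 kcal/mol for the barrier in electronic energy above the reactant at its lowest located minimum at ωB97M-V/def2-TZVP//B3LYP-D3(BJ)/def2-SVP in the gas phase came out 4.4 kcal/mol too high. And what does the whole step release? From reactant to product we get a -29.1 kcal/mol reaction energy in electronic energy between the separate, relaxed molecules of the two sides at ωB97M-V/def2-TZVP//B3LYP-D3(BJ)/def2-SVP in the gas phase. The blind forecast of -25.0 kcal/mol for the reaction energy in electronic energy between the separate, relaxed molecules of the two sides at ωB97M-V/def2-TZVP//B3LYP-D3(BJ)/def2-SVP in the gas phase came out 4.1 kcal/mol too high.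

That first barrier is only one way of quoting this saddle point, so let us walk through the kinds of energy one at a time. Next on the board goes a barrier of 8.6 kcal/mol in electronic energy with zero-point energy above the reactant at its lowest located minimum at ωB97M-V/def2-TZVP//B3LYP-D3(BJ)/def2-SVP in the gas phase. Beneath it we write a barrier of 8.4 kcal/mol in enthalpy above the reactant at its lowest located minimum at ωB97M-V/def2-TZVP//B3LYP-D3(BJ)/def2-SVP in the gas phase. Alongside that entry, going from electronic energy to enthalpy at B3LYP-D3(BJ)/def2-SVP in the gas phase lowers the barrier, counted from the reactant at its lowest located minimum, by 1.3 kcal/mol.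

The free energy of activation is the difference in free energy between the transition state and the reactant, with enthalpy and entropy both counted.

Here the calculation arrives at a barrier of 9.4 kcal/mol in free energy (harmonic, 1 atm) above the reactant at its lowest located minimum at ωB97M-V/def2-TZVP//B3LYP-D3(BJ)/def2-SVP in the gas phase. Going from electronic energy to free energy (harmonic, 1 atm) at B3LYP-D3(BJ)/def2-SVP in the gas phase moves the barrier, counted from the reactant at its lowest located minimum, by 0.3 kcal/mol, which counts as about the same. Treating the low modes differently brings us to a barrier of 9.0 kcal/mol in free energy (low modes after Grimme, 1 atm) above the reactant at its lowest located minimum at ωB97M-V/def2-TZVP//B3LYP-D3(BJ)/def2-SVP in the gas phase. The other standard state gives a barrier of 9.4 kcal/mol in free energy (harmonic, 1 M) above the reactant at its lowest located minimum at ωB97M-V/def2-TZVP//B3LYP-D3(BJ)/def2-SVP in the gas phase. With both choices made, the entry is a barrier of 9.0 kcal/mol in free energy (low modes after Grimme, 1 M) above the reactant at its lowest located minimum at ωB97M-V/def2-TZVP//B3LYP-D3(BJ)/def2-SVP in the gas phase.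

Now we leave the geometries alone and change only the method that evaluates them. With the saddle point and the minima on both sides kept as optimised at B3LYP-D3(BJ)/def2-SVP, the barrier in electronic energy above the reactant at its lowest located minimum in the gas phase comes to 4.0 kcal/mol at B3LYP-D3(BJ)/def2-SVP, 3.3 kcal/mol at B3LYP-D3(BJ)/6-31G(d), 8.0 kcal/mol at ωB97X-D/6-311+G(d,p) and 9.6 kcal/mol at ωB97M-V/def2-TZVP. Taking the first two of those entries as a pair, in electronic energy in the gas phase, the change from B3LYP-D3(BJ)/def2-SVP to B3LYP-D3(BJ)/6-31G(d)//B3LYP-D3(BJ)/def2-SVP moves the barrier, counted from the reactant at its lowest located minimum, by 0.8 kcal/mol, which counts as about the same. In electronic energy in the gas phase, the change from B3LYP-D3(BJ)/def2-SVP to ωB97X-D/6-311+G(d,p)//B3LYP-D3(BJ)/def2-SVP raises the barrier, counted from the reactant at its lowest located minimum, by 4.0 kcal/mol.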